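The drawn structures already show most of what is at stake. The ketene `C[CH:7]=[C:3]=O` has a central carbon, C3, double-bonded to its oxygen and to C7, and C7 carries a hydrogen and the methyl group. The aldehyde `[O:8]=[CH:1]c1cccs1` has its carbonyl carbon C1 joined to O8, to a hydrogen and to the ring carbon next to sulfur in the thiophene ring. C7-C1 forms and C3-O8 forms, while C7-C3 drops to a single bond and C1-O8 drops to a single bond. The product is a lactone with a four-membered ring. C7 and C1 each become a stereocentre, the one bearing the methyl group and the other the thiophene ring.

Both routes make and change the same bonds, and they go by the names of their products: the trans lactone path leads to `C[C@@H]1C(=O)O[C@H]1c1cccs1`, and the cis lactone path leads to `C[C@@H]1C(=O)O[C@@H]1c1cccs1`.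

From the structures alone, the forecaster reasoned that the methyl group on C7 would be small. The forecaster reasoned that the two substituents would interfere only weakly at the still long C7-C1 distance of the transition state. The forecaster argued that the thiophene ring should gain dispersion with the ketene fragment on the way to the cis lactone. The forecaster argued that the trans arrangement would lose that attraction and would gain only marginal relief in return. The forecaster expected that the cis lactone path would have the lower barrier, and it put a figure on the gap by which that path would lie below the other.

Energies are given in electronic energy at ωB97M-V/def2-TZVP//B3LYP-D3(BJ)/def2-SVP in the gas phase, unless something else is named, and a barrier is counted from the separated molecules. As to the order of the two barriers, the blind forecast that the cis lactone path would have the lower barrier does not hold: the barrier in electronic energy above the separated molecules at ωB97M-V/def2-TZVP//B3LYP-D3(BJ)/def2-SVP in the gas phase on the cis lactone path, 25.3 kcal/mol, is higher than that on the trans lactone path, 22.6 kcal/mol. The blind forecast of 1.5 kcal/mol for the gap by which the cis lactone path would lie below the other, both barriers taken in electronic energy above the separated molecules at ωB97M-V/def2-TZVP//B3LYP-D3(BJ)/def2-SVP in the gas phase, came out 4.2 kcal/mol too large.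

In the calculation, the barrier in electronic energy above the separated molecules at ωB97M-V/def2-TZVP//B3LYP-D3(BJ)/def2-SVP in the gas phase of the trans lactone path lies 2.7 kcal/mol below that of the cis lactone path. The trans lactone path is favoured over the cis lactone path, of the paths computed. The same comparison can be made a second way: the barrier in electronic energy above the separated molecules at B3LYP-D3(BJ)/def2-SVP in the gas phase on the cis lactone path, 17.7 kcal/mol, is higher than that on the trans lactone path, 15.1 kcal/mol. The products offer a separate comparison: the reaction energy in electronic energy between the separate, relaxed molecules of the two sides at ωB97M-V/def2-TZVP//B3LYP-D3(BJ)/def2-SVP in the gas phase on the cis lactone path, -30.3 kcal/mol, and that on the trans lactone path, -30.2 kcal/mol, are about the same.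

The transition states come next. Charges are IAO charges and bond orders are Wiberg bond orders in the IAO basis, at B3LYP-D3(BJ)/def2-SVP. The optimised structures have lengths of 2.60 Å for C7-C1 and 1.59 Å for C3-O8 at the transition state of the trans lactone path, and lengths of 2.56 Å for C7-C1 and 1.62 Å for C3-O8 at the transition state of the cis lactone path. On how far the two new bonds have come, at the transition state of the trans lactone path, C7-C1 is less advanced than C3-O8, and at the transition state of the cis lactone path, C7-C1 is less advanced than C3-O8. Along each path as a whole, the transition state of the trans lactone path is central, whereas the transition state of the cis lactone path is early.

The two paths are about the same in the C3-O8 distance, the charge on C3 and the charge on C1, all at the transition state. The remaining comparisons concern C7-C1, C7 and O8. For the carbon-carbon bond under construction, C7-C1 at the transition state of the trans lactone path, 2.60 Å, is longer than that bond at the transition state of the cis lactone path, 2.56 Å. At the carbon bearing the methyl group, the charge on C7 at the transition state of the trans lactone path, -0.29 e, is more negative than that at the transition state of the cis lactone path, -0.26 e. At the aldehyde oxygen, the charge on O8 at the transition state of the trans lactone path, -0.32 e, is more positive than that at the transition state of the cis lactone path, -0.37 e.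

Does the charge on O8 at the transition state go along with the barrier here?

In this pair the lower barrier in electronic energy above the separated molecules at ωB97M-V/def2-TZVP//B3LYP-D3(BJ)/def2-SVP in the gas phase goes with the less negative charge on O8 at the transition state.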